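The step as drawn is `CC(C)(C)[C:2]([CH:1]=[CH2:5])=[CH2:7].N#C[C:9]#[CH:4]>>CC(C)(C)[C:2]1=[CH:1][CH2:5][C:9](C#N)=[CH:4][CH2:7]1`. On the hydrocarbon, `CC(C)(C)[C:2]([CH:1]=[CH2:5])=[CH2:7]`, a tert-butyl group sits on C2, and C2 carries the methylene end C7 by a double bond. C1, joined to C2 by a single bond, carries a hydrogen and the methylene end C5. On the other molecule, `N#C[C:9]#[CH:4]`, the cyano group sits on C9, and C4, at the other end of the triple bond, carries a hydrogen.

As drawn, from left to right, this step is a Diels-Alder reaction with an alkyne as the dienophile.

Which bonds must change? C5-C9 and C7-C4 are the two new bonds, and they close the six-membered ring of `CC(C)(C)[C:2]1=[CH:1][CH2:5][C:9](C#N)=[CH:4][CH2:7]1`. In that ring C1-C2 rises to a double bond, while C5-C1 and C2-C7 drop to a single bond. C9-C4 is drawn triple on the left and double on the right.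

At which level was the saddle point found? The saddle point and the minima on both sides were optimised at B3LYP-D3(BJ)/def2-SVP in the gas phase, and at the saddle point the reacting atoms form a ring of six atoms. Every other level below is a single point on those geometries.

How high is the saddle point, and what is the energy of the whole step? Unless something else is named, barriers are counted from the separated molecules and given in electronic energy, in the gas phase, at B3LYP-D3(BJ)/def2-SVP. The calculation finds a barrier of 10.3 kcal/mol at B3LYP-D3(BJ)/def2-SVP in the gas phase, in electronic energy, above the separated molecules. For the whole step it arrives at a -71.7 kcal/mol reaction energy at B3LYP-D3(BJ)/def2-SVP in the gas phase, in electronic energy, between the separate, relaxed molecules of the two sides.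

What comes out at B3LYP/def2-SVP, with the basis set of the geometry's own level? On those geometries the calculation yields a barrier of 17.8 kcal/mol at B3LYP/def2-SVP//B3LYP-D3(BJ)/def2-SVP in the gas phase, in electronic energy, above the separated molecules. The step as a whole shows a -65.7 kcal/mol reaction energy at B3LYP/def2-SVP//B3LYP-D3(BJ)/def2-SVP in the gas phase, in electronic energy, between the separate, relaxed molecules of the two sides. In electronic energy in the gas phase, the change from B3LYP-D3(BJ)/def2-SVP to B3LYP/def2-SVP//B3LYP-D3(BJ)/def2-SVP raises the barrier, counted from the separated molecules, by 7.5 kcal/mol.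

What does a change of basis set bring, at B3LYP-D3(BJ)/6-31G(d)? Here the saddle point stands at a barrier of 9.1 kcal/mol at B3LYP-D3(BJ)/6-31G(d)//B3LYP-D3(BJ)/def2-SVP in the gas phase, in electronic energy, above the separated molecules. The whole step comes to a -72.3 kcal/mol reaction energy at B3LYP-D3(BJ)/6-31G(d)//B3LYP-D3(BJ)/def2-SVP in the gas phase, in electronic energy, between the separate, relaxed molecules of the two sides. In electronic energy in the gas phase, the change from B3LYP-D3(BJ)/def2-SVP to B3LYP-D3(BJ)/6-31G(d)//B3LYP-D3(BJ)/def2-SVP lowers the barrier, counted from the separated molecules, by 1.2 kcal/mol.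

Then another functional enters, on the basis set of the geometry's own level: what does PBE0-D3(BJ)/def2-SVP give? On the same geometries the result is a barrier of 8.9 kcal/mol at PBE0-D3(BJ)/def2-SVP//B3LYP-D3(BJ)/def2-SVP in the gas phase, in electronic energy, above the separated molecules. For the whole step there is a -82.6 kcal/mol reaction energy at PBE0-D3(BJ)/def2-SVP//B3LYP-D3(BJ)/def2-SVP in the gas phase, in electronic energy, between the separate, relaxed molecules of the two sides. In electronic energy in the gas phase, the change from B3LYP-D3(BJ)/def2-SVP to PBE0-D3(BJ)/def2-SVP//B3LYP-D3(BJ)/def2-SVP lowers the barrier, counted from the separated molecules, by 1.4 kcal/mol.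

Which values stand at PBE0-D3(BJ)/def2-TZVP, where the basis set changes for this functional? The saddle point comes out with a barrier of 10.5 kcal/mol at PBE0-D3(BJ)/def2-TZVP//B3LYP-D3(BJ)/def2-SVP in the gas phase, in electronic energy, above the separated molecules. The whole step shows a -77.1 kcal/mol reaction energy at PBE0-D3(BJ)/def2-TZVP//B3LYP-D3(BJ)/def2-SVP in the gas phase, in electronic energy, between the separate, relaxed molecules of the two sides. In electronic energy in the gas phase, the change from B3LYP-D3(BJ)/def2-SVP to PBE0-D3(BJ)/def2-TZVP//B3LYP-D3(BJ)/def2-SVP moves the barrier, counted from the separated molecules, by 0.2 kcal/mol: the two values count as about the same. Outside that comparison, ωB97M-V/def2-TZVP, which benchmarks usually find more accurate, gives this step a barrier of 17.6 kcal/mol and a reaction energy of -70.7 kcal/mol on the same geometries.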